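Notes to self on a silicon group moving round a ring. Start at the reactant end of the path, before any bond has started to change: `COC(=O)O[C:7]1=[CH:3][CH:9]=[CH:8][C@@H:2]1[SiH:5](C)C`. The other end of the path is `COC(=O)O[C:7]1=[CH:2][C@@H:8]([SiH:5](C)C)[CH:9]=[CH:3]1`.

As drawn, from left to right, this step is a [1,5]-sigmatropic shift of a silyl group around a cyclopentadiene ring.

Now the reactant, atom by atom. It is a five-membered carbon ring. Going round, the ring runs C2, C7, C3, C9, C8 and back to C2. C2 carries the dimethylsilyl group and one hydrogen, which gives it four single bonds. The silicon of that group is Si5, and it bears one hydrogen and two methyl groups. The drawn double bonds are C3-C7 and C8-C9, with the single bond C9-C3 between them. C3, C9 and C8 each carry one hydrogen. C7 carries no hydrogen. Its substituent is a methyl carbonate group, bound through oxygen, and C7 stands directly next to the silicon-bearing carbon C2. The other ring neighbour of C2 is C8, the atom that receives the silicon.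

Now the bonds. Si5-C8 forms and Si5-C2 breaks, which takes the silyl group from C2 to its neighbour C8. Around the ring, C2-C7 rises to a double bond and C9-C3 rises to a double bond. C8-C9 drops to a single bond and C3-C7 drops to a single bond. The ring bond between C2 and C8 is drawn single at both ends of the path.

In the product, C8 carries Si5 and one hydrogen, has four single bonds and stands between C2 and C9. C2 still has its hydrogen and is doubly bonded to C7. The methyl carbonate group is drawn the same on both sides and stays on C7. C2 now stands between the oxygen-bearing carbon C7 and the silicon-bearing carbon C8. Both structures are drawn with a defined stereocentre at the carbon that holds silicon.

How far a bond has come means the share that it has made of its change in Wiberg bond order between the path's two ends; energies are electronic, at B3LYP-D3(BJ)/def2-SVP, in the gas phase, counted from the minimum at the reactant end of the path. 14.4 kcal/mol is the barrier, +0.4 kcal/mol the reaction energy. At the saddle point Si5-C8 measures 2.23 Å (bond order 0.36) and Si5-C2 measures 2.17 Å (bond order 0.41). At the saddle point the two forming and breaking bonds have come 47% of their way on the mean; its class, 152 steps computed alike, has a median of 51%, with eight of ten from 49% to 54%: this step lies under the lower end of that span. Cut in two at their median reaction energy, +1.4 kcal/mol, these steps part so: the half with the lower reaction energies has its saddle points at a median of 50%, the other half at 52%: in this class the bonds have come less far at the saddle points of the steps with the lower reaction energies; this step is of the half with the lower reaction energies. Over 87 classes computed alike the classes' saddle points lie at a median of 27% in the most downhill third of the classes, by their median reaction energies (-107.9 kcal/mol to -31.5 kcal/mol), of 39% in the middle third and of 51% in the third at the uphill end (-9.5 kcal/mol to +39.7 kcal/mol); this step's class, at +1.4 kcal/mol, stands in the last third; for related steps textbooks know this direction, the more downhill the earlier the saddle point, as the Hammond postulate.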